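Notes to self on this ring closure. Start from the drawing: `N#Cc1ccc(/[CH:9]=[CH:2]/[CH:1]=[CH:8]\[CH:4]=[CH2:3])cc1` is an open chain of six carbons, C9, C2, C1, C8, C4, C3. C9 carries the para-cyanophenyl ring, C3 is a plain methylene end, and the middle double bond is drawn cis. In the product `N#Cc1ccc([C@@H:9]2[CH2:3][CH:4]=[CH:8][CH:1]=[CH:2]2)cc1` the two chain ends are joined. C3-C9 forms. C3-C4, C8-C1 and C2-C9 each drop to a single bond. C4-C8 and C1-C2 each rise to a double bond. The aryl group ends up on a saturated ring carbon.

What would one say from the structures alone? The forecaster reasoned that the extended chain would have to pay something to coil up until its ends face each other. It also expected the link between aryl ring and chain to weaken as the aryl-bearing carbon pyramidalises, and it thought that this should push the barrier up a little relative to the parent triene. For the energy balance, the forecaster argued that trading a pi bond for a sigma bond should release energy. It expected the loss of the aryl-chain conjugation in the product to trim that release.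

Now the energies, and the convention they come in: unless something else is named, an energy here is an electronic energy at ωB97M-V/def2-TZVP on geometries from B3LYP-D3(BJ)/def2-SVP in the gas phase, and a barrier is counted from the reactant at its lowest located minimum. For the closure the calculation finds a barrier of 29.2 kcal/mol in electronic energy above the reactant at its lowest located minimum at ωB97M-V/def2-TZVP//B3LYP-D3(BJ)/def2-SVP in the gas phase. On the height of that climb, the blind forecast of 32.0 kcal/mol for the barrier in electronic energy above the reactant at its lowest located minimum at ωB97M-V/def2-TZVP//B3LYP-D3(BJ)/def2-SVP in the gas phase came out 2.8 kcal/mol too high. The blind forecast of -13.0 kcal/mol for the reaction energy in electronic energy between the separate, relaxed molecules of the two sides at ωB97M-V/def2-TZVP//B3LYP-D3(BJ)/def2-SVP in the gas phase came out 3.0 kcal/mol too high.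

Next question: from where is the count taken? Starting at the other available zero, the same saddle point has a barrier of 21.1 kcal/mol in electronic energy above the minimum at the reactant end of the path at ωB97M-V/def2-TZVP//B3LYP-D3(BJ)/def2-SVP in the gas phase.

Then the level, with geometries kept fixed: on the geometries optimised at B3LYP-D3(BJ)/def2-SVP, the saddle point's and those of the minima on both sides, the barrier in electronic energy above the reactant at its lowest located minimum in the gas phase comes to 28.1 kcal/mol at B3LYP-D3(BJ)/def2-SVP, 26.6 kcal/mol at PBE0-D3(BJ)/def2-SVP, 29.7 kcal/mol at ωB97X-D/def2-TZVP and 29.2 kcal/mol at ωB97M-V/def2-TZVP. As shifts against the geometry's own level, set against B3LYP-D3(BJ)/def2-SVP, PBE0-D3(BJ)/def2-SVP//B3LYP-D3(BJ)/def2-SVP lowers the barrier, counted from the reactant at its lowest located minimum, by 1.4 kcal/mol, both in electronic energy in the gas phase. In the other direction, set against B3LYP-D3(BJ)/def2-SVP, ωB97X-D/def2-TZVP//B3LYP-D3(BJ)/def2-SVP raises the barrier, counted from the reactant at its lowest located minimum, by 1.7 kcal/mol, both in electronic energy in the gas phase.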